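`C/[N+:5]([O-:7])=[CH:1]/C1CC1.FC[C:9]#[CH:6]>>C[N:5]1[O:7][CH:6]=[C:9](CF)[C@@H:1]1C1CC1`

`C/[N+:5]([O-:7])=[CH:1]/C1CC1.FC(F)(F)C[C:9]#[CH:6]>>C[N:5]1[O:7][CH:6]=[C:9](CC(F)(F)F)[C@H:1]1C1CC1`

Read from left to right, both reactions drawn here are of one class: each is a 1,3-dipolar cycloaddition of a nitrone to an alkyne.

The fluoro member and the trifluoromethyl member start from one and the same nitrone. Its C1 carries a cyclopropyl ring and one hydrogen and is double-bonded to N5; N5 carries a methyl group, a formal positive charge and O7, which holds the formal negative charge. The partner in each is a terminal alkyne: C6 is the end carbon with its hydrogen, C9 the inner carbon, and C9 carries a methylene carbon. The reacting atoms are the same in the two reactions. Two new bonds form: C1-C9 and O7-C6. None breaks outright. C1-N5 drops to a single bond, and C9-C6 drops to a double bond. The one change lies on that methylene carbon. In the fluoro member it bears a fluorine; in the trifluoromethyl member it bears a trifluoromethyl group in that place. Either way the changed group stands on the carbon next to C9, an atom that gains a bond. Each product is a ring of five atoms, running N5, O7, C6, C9, C1 and back to N5, with a double bond between C6 and C9, the methyl group on N5, the cyclopropyl ring on C1, and on C9 the fluoromethyl group of the fluoro member or the trifluoroethyl group of the trifluoromethyl member.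

The energies at both levels rest on the geometries optimised at B3LYP-D3(BJ)/def2-SVP; both members' barriers are counted from the separated molecules; gaps of 1.0 kcal/mol or less are left uncalled; every barrier below is an electronic energy in the gas phase.

The barriers at B3LYP-D3(BJ)/def2-SVP are 3.8 kcal/mol for the fluoro member and 6.4 kcal/mol for the trifluoromethyl member, a gap of 2.6 kcal/mol with the fluoro member as the lower.

For the fluoro member the barrier at ωB97M-V/def2-TZVP is 9.5 kcal/mol, for the trifluoromethyl member it is 12.2 kcal/mol; between the two lies a gap of 2.7 kcal/mol, the fluoro member being the lower.

Set against B3LYP-D3(BJ)/def2-SVP, ωB97M-V/def2-TZVP moves the fluoro member's barrier by +5.7 kcal/mol and the trifluoromethyl member's by +5.8 kcal/mol; the gap, the trifluoromethyl member's barrier less the fluoro member's, goes from +2.6 kcal/mol to +2.7 kcal/mol: a move of 0.1 kcal/mol.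

Over 258 counted pairs, made of 264 reactions of this class, barriers move by 4.9 kcal/mol in the median, gaps by 0.5 kcal/mol, each taken without its sign; in eight of ten pairs the gap moves by 1.0 kcal/mol at most; where the gap is called at B3LYP-D3(BJ)/def2-SVP, in 180 pairs, the order holds at ωB97M-V/def2-TZVP in 148, turns in 1 and is too close to call in 31; this pair is one of those counted.

If a further pair of this class is in question, the gap at ωB97M-V/def2-TZVP is usually found within 1.0 kcal/mol of the gap at B3LYP-D3(BJ)/def2-SVP; the barriers themselves move at least twice as far: 4.9 kcal/mol in the median against 0.5 kcal/mol; what is counted is what the change of level does to a pair's gap, not the error of either level.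

Here the gap moves by 0.1 kcal/mol, which is within the allowance of 1.0 kcal/mol; and the order stands: the lower barrier is the fluoro member's at B3LYP-D3(BJ)/def2-SVP and at ωB97M-V/def2-TZVP.

How often such an estimate holds was counted on some computed cases of the class; for further cases it may hold less often.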